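Notes to self on the ylide plus enal cycloaddition. The forecaster could see the drawn structures, the list of bonds that change, the method and the medium. It could see no energy, no length and no bond order from the calculation.

The whole step as drawn is `C/[N+:7]([CH2-:8])=[CH:6]\C#N.C[C:1](C=O)=[CH2:2]>>C[N:7]1[CH2:8][C@:1](C)(C=O)[CH2:2][C@@H:6]1C#N`. For names, partner A is `[CH2-:8]/[N+:7](C)=[CH:6]/C#N`, which bears C6, N7 and C8, and partner B is `[CH2:2]=[C:1](C)C=O`, which bears C1 and C2. In partner A the nitrogen N7 carries a methyl group and a formal positive charge. C8 is a methylene end with the formal negative charge, and C6 carries the cyano group. In partner B the carbon C2 is the methylene end of the alkene, and C1 carries a methyl group and the aldehyde group. C6-C2 forms and C8-C1 forms in the same step, so a five-membered ring closes. C1 ends up with four carbon neighbours in the product `CN1C[C@](C)(C=O)C[C@@H]1C#N`. The path studied is the endo one, with partner B s-cis.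

Now the forecast. The forecaster reasoned that the ylide is a soft nucleophile with a high-lying filled orbital and that the enal is a good acceptor. From this it expected a low barrier. The forecaster thought that the cyano group stabilises the dipole and that building the quaternary centre at C1 has a cost, so the barrier should sit somewhat above zero. For the lengths, the forecaster argued that C2 is open and the most electrophilic carbon of the alkene. It reasoned that C8 has to approach the carbon that already bears the methyl and aldehyde groups. C6-C2 should therefore be the shorter contact at the saddle point, and C8-C1 should be clearly longer. With a low barrier and two long contacts, the forecaster concluded that the transition state should come early on the path.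

Geometry comes up as the opening item of the computed results. The optimised saddle point has C6-C2 at 2.31 Å at the transition state. For this contact, the forecast of 2.25 Å for C6-C2 was 0.06 Å too short, which counts as a hit. The other new bond is found with C8-C1 at 2.62 Å. The forecast of 2.60 Å for C8-C1 was 0.02 Å too short, which counts as a hit. For reference, the product end of the path has C6-C2 at 1.56 Å at the product end of the path and C8-C1 at 1.58 Å.

Next question: how high is the saddle point? A convention to fix beforehand: unless something else is named, an energy here is an electronic energy at ωB97M-V/def2-TZVP on geometries from B3LYP-D3(BJ)/def2-SVP in the gas phase, and a barrier is counted from the separated molecules. At the level of the geometries I find a barrier in electronic energy above the separated molecules at B3LYP-D3(BJ)/def2-SVP in the gas phase that comes to -6.5 kcal/mol. The split of that number is worth keeping in the notes: the 5.4 kcal/mol of electronic energy to distort partner A, the 7.4 kcal/mol of electronic energy to distort partner B and the electronic interaction energy of -19.3 kcal/mol between them add up to the barrier of -6.5 kcal/mol in electronic energy above the separated molecules at B3LYP-D3(BJ)/def2-SVP in the gas phase. The orbitals of the partners go with this, and the gap from the HOMO of partner B to the LUMO of partner A at B3LYP-D3(BJ)/def2-SVP, 5.6 eV, is larger than the gap from the HOMO of partner A to the LUMO of partner B at B3LYP-D3(BJ)/def2-SVP, 3.4 eV. The single points on the same geometries give a barrier in electronic energy above the separated molecules at ωB97M-V/def2-TZVP//B3LYP-D3(BJ)/def2-SVP in the gas phase that comes to -2.5 kcal/mol. On the height, then, the blind forecast of 8.0 kcal/mol for the barrier in electronic energy above the separated molecules at ωB97M-V/def2-TZVP//B3LYP-D3(BJ)/def2-SVP in the gas phase was 10.5 kcal/mol too high. The whole step ends with a reaction energy of -60.9 kcal/mol in electronic energy between the separate, relaxed molecules of the two sides at ωB97M-V/def2-TZVP//B3LYP-D3(BJ)/def2-SVP in the gas phase.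

What remains is where along the path the saddle point sits. A word on definitions: charges are IAO charges and bond orders are Wiberg bond orders in the IAO basis, at B3LYP-D3(BJ)/def2-SVP. The two new contacts show a bond order of 0.30 for C6-C2 at the transition state and a bond order of 0.15 for C8-C1. Counted over both, the two forming bonds have made 18% of their change in bond order on average. The bonds that only change order are C6-N7, which goes from double to single as drawn, and two that stand at a bond order of 1.55 for C2-C1 and a bond order of 1.44 for C8-N7, the latter drawn single on both sides but partly double in the ylide. Charge has moved between the partners too: partner A has given up 0.20 e of charge at the transition state. As to position, the blind forecast that the transition state would be early holds: this is an early transition state.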